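In `C[S:2]CC1OCCO1.N#C[CH2:4][Br:1]>>C[S@@+:2](CC1OCCO1)[CH2:4]C#N.[Br-:1]`, the new bond S2-C4 has to form and C4-Br1 has to break. The step drawn here, read from left to right, is a bimolecular alkylation of a sulfide by an alkyl halide to a sulfonium salt. The two partners on the left are the sulfide `C[S:2]CC1OCCO1` and the alkyl halide `N#C[CH2:4][Br:1]`. The sulfide carries a five-membered ring with two oxygen atoms, and one carbon of that ring bears the side chain. In that side chain S2 holds two carbon neighbours: a methyl group and a methylene group that links it to the ring. C4 in the alkyl halide is a methylene carbon that holds the cyano group and Br1. Neither the ring nor the cyano group has a bond among those that change, and both stand unaltered on the right. On that side are the sulfonium ion `C[S@+:2]([CH2:4]C#N)CC1OCCO1` and the bromide ion `[Br-:1]`. S2 there holds three carbon neighbours and a formal positive charge, C4 being the new one, and Br1 carries a formal negative charge. C4 keeps the cyano group. On the left, both partners carry no formal charge. What the drawn structures leave open is where the transition state lies on the path and how high it stands.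

Unless something else is named, an energy here is an electronic energy at B3LYP-D3(BJ)/ma-def2-SVP (with p functions on hydrogen) in a conductor-like polarizable continuum model of acetonitrile, and a barrier is counted from the complex of the two partners; the geometries were optimised in that medium too. The bond orders are of Wiberg's kind, in the IAO basis. The path has a single stage. With S2, C4 and Br1 as the atoms to watch, at 3% of the stretch of the path in which the bonds change the electronic energy at B3LYP-D3(BJ)/ma-def2-SVP (with p functions on hydrogen) in a conductor-like polarizable continuum model of acetonitrile is 3.4 kcal/mol above the complex of the two partners, with S2-C4 at 2.91 Å (bond order 0.06), C4-Br1 at 2.07 Å (0.88).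

Where does the transition state lie? The transition state lies at 49% of the stretch of the path in which the bonds change. How far have S2-C4 and C4-Br1 changed in bond order at the transition state? The two forming and breaking bonds have made 48% of their change in bond order at the transition state, on average: by that measure (under 40% early, over 60% late) it is central; where it lies on the way, in per cent of the stretch, is another measure. How high does the transition state stand? The calculation puts the climb at a 14.0 kcal/mol barrier in electronic energy above the complex of the two partners at B3LYP-D3(BJ)/ma-def2-SVP (with p functions on hydrogen) in a conductor-like polarizable continuum model of acetonitrile, with a 22.0 kcal/mol barrier in electronic energy above the complex of the two partners at ωB97M-V/def2-TZVP//B3LYP-D3(BJ)/ma-def2-SVP (with p functions on hydrogen) in a conductor-like polarizable continuum model of acetonitrile beside it.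

Back on the path, with S2-C4 and C4-Br1 in view, at 75% of the stretch of the path in which the bonds change the electronic energy at B3LYP-D3(BJ)/ma-def2-SVP (with p functions on hydrogen) in a conductor-like polarizable continuum model of acetonitrile is 9.0 kcal/mol above the complex of the two partners, with S2-C4 at 2.18 Å (bond order 0.69), C4-Br1 at 2.77 Å (0.17). The point at 75% of that stretch is not the path's end: its energy stands 15.4 kcal/mol above the minimum at the product end of the path. For the step as a whole, the calculation gives a -6.4 kcal/mol reaction energy in electronic energy between the minima at the two ends of the path at B3LYP-D3(BJ)/ma-def2-SVP (with p functions on hydrogen) in a conductor-like polarizable continuum model of acetonitrile.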